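Let us read the two molecules as they are drawn, and you will see the fork before any number arrives. The first partner is `FC(F)(F)[C:7]#[N+:9][O-:6]`: a linear unit in which C7 carries the trifluoromethyl group, N9 bears the formal positive charge and O6 the formal negative one. The second partner is `O=C1CCC[CH:3]=[C:2]1F`, a six-membered ring with a carbonyl group. C2 sits next to that carbonyl carbon and carries a fluorine. C3 is the other alkene carbon and carries a hydrogen and a ring methylene.

Which bonds can be made? The dipole has two ends, C7 and O6, and the alkene has two carbons. In path 1, C7-C3 forms and O6-C2 forms, giving `O=C1CCC[C@H:3]2[C:7](C(F)(F)F)=[N:9][O:6][C@@:2]12F`. In path 2 the dipole is turned round: C7-C2 forms and O6-C3 forms, giving `O=C1CCC[C@H:3]2[O:6][N:9]=[C:7](C(F)(F)F)[C@@:2]12F`. In both paths the reacting atoms form a ring of five atoms at the transition state.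

What would you say from the drawings alone? A forecaster who saw only the structures reasoned that the trifluoromethyl group should make C7 the electrophilic end of the dipole. It reasoned that the carbon-carbon bond should matter most. The forecaster argued that C3 should be the better landing place for C7, while C2 was thought to be deactivated by its carbonyl and fluorine neighbours. It also thought that the small oxygen end should be the less demanding partner for the fully substituted C2. The forecaster expected that path 1 would have the lower barrier by a clear margin.

Before any energy, fix the convention: barriers are counted from the separated molecules; unless something else is named they are given in electronic energy, in the gas phase, at ωB97M-V/def2-TZVP//B3LYP-D3(BJ)/def2-SVP. On the two barriers, the blind forecast that path 1 would have the lower barrier does not hold: the barrier in electronic energy above the separated molecules at ωB97M-V/def2-TZVP//B3LYP-D3(BJ)/def2-SVP in the gas phase on path 2, 12.7 kcal/mol, and that on path 1, 13.0 kcal/mol, are about the same. Set side by side, the barrier in electronic energy above the separated molecules at ωB97M-V/def2-TZVP//B3LYP-D3(BJ)/def2-SVP in the gas phase of path 1 and that of path 2 lie 0.3 kcal/mol apart, which counts as about the same. Which path comes out on top, then? In the calculation, path 2 and path 1 lie too close to name a winner.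

Now look at what sets the two saddle points apart. A word on the quantities comes with it: bond orders are Wiberg bond orders in the IAO basis and charges are IAO charges, at B3LYP-D3(BJ)/def2-SVP. Where do the saddle points lie along the way? In the optimised structures, the transition state is early in both paths. How far have the new bonds of path 1 come? There C7-C3 has covered 32% of the way to its product bond order at the transition state of path 1, and O6-C2 has covered 15% of the way to its product bond order. Put as a sequence, at the transition state of path 1, C7-C3 is further along than O6-C2. Turn to path 2 and ask the same thing: C7-C2 has covered 29% of the way to its product bond order at the transition state of path 2, and O6-C3 has covered 25% of the way to its product bond order.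

What about the charges? On the dipole's side, the two paths are about the same in the charge on C7 and the charge on O6, all at the transition state. The alkene carbons are where you find the contrast between the paths. Path 1 shows -0.17 e on C3 at the transition state of path 1 and 0.26 e on C2. Path 2 shows 0.21 e on C2 at the transition state of path 2 and -0.10 e on C3.

Where do the two products end up in energy? For the products, the reaction energy in electronic energy between the separate, relaxed molecules of the two sides at ωB97M-V/def2-TZVP//B3LYP-D3(BJ)/def2-SVP in the gas phase on path 2, -50.3 kcal/mol, is higher than that on path 1, -56.4 kcal/mol.

One more look, this time at the level of the geometries themselves: the barrier in electronic energy above the separated molecules at B3LYP-D3(BJ)/def2-SVP in the gas phase on path 1, 7.1 kcal/mol, is lower than that on path 2, 8.3 kcal/mol.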